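What is the barrier of the step `C[C:7]#[N+:3][CH2-:2].COC[C:1]#[CH:5]>>COC[C:1]1=[CH:5][C:7](C)=[N:3][CH2:2]1`, and how far does that number differ from one level of theory to another?

Two bonds have to be made, C7-C5 and C2-C1, and no bond as drawn breaks. In `[CH2-:2][N+:3]#[C:7]C`, C2 is the methylene end with the negative formal charge, bonded to N3 with the positive formal charge, and C7 carries the methyl group. In `[CH:5]#[C:1]COC`, C1 carries the methoxymethyl group and C5 carries a hydrogen. C5-C1 is drawn as a triple bond there and as a double bond in `COC[C:1]1=[CH:5][C:7](C)=[N:3][CH2:2]1`, and N3-C7 likewise goes from a triple bond to a double bond. That product is a five-membered ring of C1, C5, C7, N3 and C2.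

The step drawn here, read from left to right, is a 1,3-dipolar cycloaddition of a nitrile ylide to an alkyne.

The saddle point and the minima on both sides were optimised at B3LYP-D3(BJ)/def2-SVP, and every other level in this answer is a single point on those geometries. Three things are open. How high does the saddle point stand above the separated molecules at the level of the geometry? What is the reaction energy there? And what do the other levels give for these two quantities?

The level is B3LYP-D3(BJ)/def2-SVP in the gas phase, the energies are given in electronic energy and a barrier is counted from the separated molecules, unless something else is named. For the climb to the saddle point, the calculation finds a 3.9 kcal/mol barrier above the separated molecules, in electronic energy at B3LYP-D3(BJ)/def2-SVP in the gas phase. Between the two sides of the step lies a -95.3 kcal/mol reaction energy between the separate, relaxed molecules of the two sides, in electronic energy at B3LYP-D3(BJ)/def2-SVP in the gas phase.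

Take the basis set next and leave the density functional as it is. This single point comes to a 5.4 kcal/mol barrier above the separated molecules, in electronic energy at B3LYP-D3(BJ)/def2-TZVP//B3LYP-D3(BJ)/def2-SVP in the gas phase. For the two sides of the step it gives a -89.6 kcal/mol reaction energy between the separate, relaxed molecules of the two sides, in electronic energy at B3LYP-D3(BJ)/def2-TZVP//B3LYP-D3(BJ)/def2-SVP in the gas phase. In electronic energy in the gas phase, the change from B3LYP-D3(BJ)/def2-SVP to B3LYP-D3(BJ)/def2-TZVP//B3LYP-D3(BJ)/def2-SVP raises the barrier, counted from the separated molecules, by 1.5 kcal/mol.

Now keep that basis set and change the density functional: what does the saddle point come to then? The answer is a 4.0 kcal/mol barrier above the separated molecules, in electronic energy at PBE0-D3(BJ)/def2-TZVP//B3LYP-D3(BJ)/def2-SVP in the gas phase. The two sides of the step stand at a -101.7 kcal/mol reaction energy between the separate, relaxed molecules of the two sides, in electronic energy at PBE0-D3(BJ)/def2-TZVP//B3LYP-D3(BJ)/def2-SVP in the gas phase. In electronic energy in the gas phase, the change from B3LYP-D3(BJ)/def2-SVP to PBE0-D3(BJ)/def2-TZVP//B3LYP-D3(BJ)/def2-SVP moves the barrier, counted from the separated molecules, by 0.1 kcal/mol: the two values count as about the same.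

A third density functional can be put on the basis set of the geometry itself. There the calculation has a 6.0 kcal/mol barrier above the separated molecules, in electronic energy at ωB97X-D/def2-SVP//B3LYP-D3(BJ)/def2-SVP in the gas phase. The step as a whole comes to a -103.3 kcal/mol reaction energy between the separate, relaxed molecules of the two sides, in electronic energy at ωB97X-D/def2-SVP//B3LYP-D3(BJ)/def2-SVP in the gas phase. In electronic energy in the gas phase, the change from B3LYP-D3(BJ)/def2-SVP to ωB97X-D/def2-SVP//B3LYP-D3(BJ)/def2-SVP raises the barrier, counted from the separated molecules, by 2.1 kcal/mol.

The remaining level differs from the geometry's own in both density functional and basis set. Its single point on the saddle point yields a 6.0 kcal/mol barrier above the separated molecules, in electronic energy at M06-2X/6-311+G(d,p)//B3LYP-D3(BJ)/def2-SVP in the gas phase. Its single points on the minima yield a -95.4 kcal/mol reaction energy between the separate, relaxed molecules of the two sides, in electronic energy at M06-2X/6-311+G(d,p)//B3LYP-D3(BJ)/def2-SVP in the gas phase. In electronic energy in the gas phase, the change from B3LYP-D3(BJ)/def2-SVP to M06-2X/6-311+G(d,p)//B3LYP-D3(BJ)/def2-SVP raises the barrier, counted from the separated molecules, by 2.1 kcal/mol.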